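`CC(C)[N+:2]([B-:3](Cl)(Cl)[CH2:8][CH:9]=[CH2:4])=[CH2:7]`

Two chlorine atoms and an allyl chain sit on B3 in the reaction as drawn, `CC(C)[N+:2]([B-:3](Cl)(Cl)[CH2:8][CH:9]=[CH2:4])=[CH2:7]>>CC(C)[N:2]([B:3](Cl)Cl)[CH2:7][CH2:4][CH:9]=[CH2:8]`, and B3 is bonded to N2, which bears an isopropyl group and a double bond to the methylene carbon C7. The step drawn here, read from left to right, is a transfer of the allyl group from boron to the imine carbon within the adduct of an allylborane with an imine, over a ring of six, giving an aminoborane. The reactant carries a formal positive charge on N2 and a formal negative charge on B3. The allyl chain runs from the methylene carbon C8, bonded to B3, through the CH carbon C9 to the terminal methylene carbon C4, and its double bond lies between C9 and C4. In the step, C4-C7 forms and C8-B3 breaks. C4-C9 drops to a single bond, C9-C8 rises to a double bond, and N2-C7 drops to a single bond. The ring of the reacting atoms at the saddle point is a boat. The product carries no formal charge on N2 or B3. Its N2 bears the isopropyl group, the dichloroboryl group and a chain of four carbons, C7, C4, C9 and C8, which ends in the double bond.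
Every barrier is taken from the reactant at its lowest located minimum; no structure was relaxed in a solvent model: each such model acts on the gas-phase geometries as they are; one level serves throughout, B3LYP-D3(BJ)/def2-SVP, and the energies are electronic. This step's barrier is 15.5 kcal/mol in the gas phase and 19.8 kcal/mol in a conductor-like polarizable continuum model of acetonitrile, a shift of +4.3 kcal/mol with the change of medium. Looking at all 81 counted steps of this class, the barrier shifts by a median of +2.1 kcal/mol, in eight of ten steps by +0.9 kcal/mol to +3.2 kcal/mol; this step, itself counted, lies above that span. Turning to a further step of this class, the estimate of the barrier in the conductor-like model of acetonitrile is the value in the gas phase plus 2.1 kcal/mol, the margin being 1.2 kcal/mol, the span's greatest distance from the median; the margin is as wide as the shift scatters in the class and says nothing of a model's accuracy; more than half of the median shift is margin here (1.2 kcal/mol of 2.1 kcal/mol): the direction carries to a further step, the size much less so. Taking this step as the case, 15.5 kcal/mol plus 2.1 kcal/mol is 17.6 kcal/mol; computed in the conductor-like model of acetonitrile, the barrier is 19.8 kcal/mol, and that leaves 2.2 kcal/mol, outside the margin; with nothing added the gap would be 4.3 kcal/mol.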